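`CC(C)[C:7](=O)[O:6]/[CH:1]=[CH:8]\[CH:5]=[N:3]\C`

N3-C7 is the bond to make and O6-C7 the bond to break in `CC(C)[C:7](=O)[O:6]/[CH:1]=[CH:8]\[CH:5]=[N:3]\C>>CC(C)[C:7](=O)[N:3](C)/[CH:5]=[CH:8]\[CH:1]=[O:6]`. The step drawn here, read from left to right, is a 1,5-shift of an acyl group from oxygen to nitrogen.

Left side: an enol ester that is also an imine. C7 is the ester carbonyl carbon, carrying an isopropyl group, a double bond to its own oxygen and a single bond to O6. O6 is joined to C1, and C1 is double-bonded to C8. C8 is singly bonded to C5, and C5 is double-bonded to N3, which carries a methyl group as its other partner. C1, C8 and C5 each carry one hydrogen. O6 and C5 are drawn cis across the double bond between C1 and C8.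

Right side: an amide that is also an aldehyde. N3 now has three carbon partners: the methyl carbon, C5 and C7. C7 is the amide carbonyl carbon, carrying the isopropyl group and its own oxygen. O6 is the aldehyde oxygen, bonded to C1 alone. Along the chain, C1-O6 rises to a double bond, C8-C1 drops to a single bond, C5-C8 rises to a double bond and N3-C5 drops to a single bond. N3 and C1 are drawn cis across the new double bond between C5 and C8.

Each reaction energy is taken between the reactant and the product, each at its lowest located minimum; one set of geometries, optimised at B3LYP-D3(BJ)/def2-SVP, serves both levels; the comparison is of electronic energies in the gas phase. At B3LYP-D3(BJ)/def2-SVP this step's reaction energy is -7.4 kcal/mol; at ωB97M-V/def2-TZVP it is -3.8 kcal/mol; that is a shift of +3.6 kcal/mol. For this class (156 counted steps), the shift has a median of +2.6 kcal/mol, eight of ten from +0.7 kcal/mol to +3.4 kcal/mol; this step is among those counted and lies over that span. Given a further step of the class, the reaction energy at ωB97M-V/def2-TZVP is estimated as the one at B3LYP-D3(BJ)/def2-SVP plus 2.6 kcal/mol; the margin is 1.9 kcal/mol (how far the span above reaches from its median); such a margin covers the move from one level to the other and says nothing of the error left at the second. This step by the rule: -7.4 kcal/mol plus 2.6 kcal/mol comes to -4.8 kcal/mol; the value computed at ωB97M-V/def2-TZVP is -3.8 kcal/mol; the difference, 1.0 kcal/mol, is inside the margin; since the margin is the span's longer side, a step beyond the end nearer the median can still lie inside it.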